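`[CH:4]#[N+:1][O-:6].C1CC[C:2](=[S:9])C1`

What happens to this ring closure when the hydrogen on C4 is replaced by a trifluoromethyl group?

Start with what stays the same. Both reactions use the partner `[S:9]=[C:2]1CCCC1`, a ring of five carbons in which C2 is doubly bonded to S9. Both also use a chain of C4, N1 and O6 in the other partner. The reaction with hydrogen on C4 is drawn as `[CH:4]#[N+:1][O-:6].C1CC[C:2](=[S:9])C1>>C1CC[C:2]2(C1)[O:6][N:1]=[CH:4][S:9]2`. Two bonds form, C4-S9 and O6-C2, while C4-N1 drops from a triple to a double bond and S9-C2 drops to a single bond. The product holds a new five-membered ring of C4, N1, O6, C2 and S9.

Now the one difference. The hydrogen member starts from `[CH:4]#[N+:1][O-:6]`, and the trifluoromethyl member starts from `[O-:6][N+:1]#[C:4]C(F)(F)F`. The group stands directly on C4, an atom that takes on a new bond, so the change sits on a reacting atom and touches nothing else in either molecule.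

That leaves three questions for us. What becomes of the barrier? What happens at each new bond in the transition state? Where does the step end?

Begin with the energies, and note the convention: unless something else is named, an energy here is an electronic energy at ωB97M-V/def2-TZVP on geometries from B3LYP-D3(BJ)/def2-SVP in the gas phase, and a barrier is counted from the complex of the two partners. With that in place, from the hydrogen member to the trifluoromethyl member the barrier in electronic energy above the complex of the two partners at ωB97M-V/def2-TZVP//B3LYP-D3(BJ)/def2-SVP in the gas phase goes down by 1.7 kcal/mol, from 11.5 kcal/mol to 9.8 kcal/mol.

Next, look at the two transition states, one bond at a time. The group stands on C4. The bond to ask about now is C4-S9. C4-S9 at the transition state of the trifluoromethyl member, 2.35 Å, is shorter than that bond at the transition state of the hydrogen member, 2.40 Å. To follow how far a bond has come, we need one definition: bond orders are Wiberg bond orders in the IAO basis, at B3LYP-D3(BJ)/def2-SVP. For this bond, the share of its change in bond order that C4-S9 has made at the transition state of the hydrogen member, 28%, and that at the transition state of the trifluoromethyl member, 30%, are about the same.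

Then take O6-C2, the new bond that does not touch C4. O6-C2 at the transition state of the hydrogen member, 2.43 Å, is shorter than that bond at the transition state of the trifluoromethyl member, 2.71 Å. Its progress in bond order is the next thing to read: the share of its change in bond order that O6-C2 has made at the transition state of the trifluoromethyl member, 14%, is smaller than that at the transition state of the hydrogen member, 21%.

How do the two new bonds stand against each other within the substituted case? C4-S9 is further along than O6-C2 at the transition state of the trifluoromethyl member. And where on the path do these saddle points lie? In the calculation, the transition state is early in both members.

Now the far end of the path, the product. The reaction energy in electronic energy between the minima at the two ends of the path at ωB97M-V/def2-TZVP//B3LYP-D3(BJ)/def2-SVP in the gas phase for the hydrogen member, -40.7 kcal/mol, is higher than that for the trifluoromethyl member, -46.2 kcal/mol.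

Finally, let us set the structures beside the barriers. Does the O6-C2 distance at the transition state go along with the barrier in this pair?

In this pair the lower barrier in electronic energy above the complex of the two partners at ωB97M-V/def2-TZVP//B3LYP-D3(BJ)/def2-SVP in the gas phase goes with the longer O6-C2 distance at the transition state.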